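Exam question: for the step `c1ccc(-n2nc(C(C)(C)C)cc2NC(=O)c2cc(C)c(cc2)O[c:9]2n3ccnc3c(NC3CC3)n[cH:6]2)cc1.[CH3:1]>>c1nc2n([C:9]([C@H:6]([CH3:1])N=C2NC2CC2)Oc2ccc(C(=O)Nc3cc(C(C)(C)C)nn3-c3ccccc3)cc2C)c1`, how long is the forming bond at the saddle point and how large is the barrier?

In the substrate, C6 bears one hydrogen and is bonded to C9 and to a ring nitrogen. That nitrogen is bonded in turn to the ring carbon carrying the cyclopropylamino group. C9 carries the aryloxy oxygen and is bonded to the ring nitrogen shared with the fused imidazole ring. C1 is the carbon of the methyl radical. One bond forms, C6-C1, and none breaks. In the product, C9-C6 falls to a single bond, C6 carries the methyl group and C9 is drawn as the radical carbon.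

The change drawn is an attack of a small carbon radical at a carbon of a six-membered aromatic ring.

The forecaster thought the electron-poor ring would accept a carbon radical readily. The forecaster reasoned that lone pairs on the oxygen and the ring nitrogen should stabilise the radical left at C9. It expected limited polar assistance from a weakly polarised methyl radical. The forecaster concluded that the addition should be exothermic. It expected an early transition state with a long forming bond. The forecaster reasoned that joining two species should cost translational and rotational entropy, and that this loss should supply the main share of the free-energy barrier.

The computed structure shows a C6-C1 separation of 2.20 Å in the transition structure, set beside a C6-C1 length of 1.54 Å at the path's product end. The blind guess of 2.32 Å for C6-C1 at the saddle is 0.12 Å longer than the calculated value. The ring bond appears as C9-C6 at 1.35 Å at the reactant end of the path, C9-C6 at 1.38 Å in the transition structure and C9-C6 at 1.50 Å at the end of the path.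

For the height of the step, the scale is gas-phase free energy (Grimme's treatment of low modes, 1 atm and 298 K), from the isolated molecules. Behind both geometries and energies stands OrbMol v2, a neural network potential. The calculation arrives at a barrier of 18.9 kcal/mol. Regarding this height, the blind forecast of 14.5 kcal/mol for the barrier lies 4.4 kcal/mol under the calculated value. The step as a whole comes to a -6.5 kcal/mol reaction energy between the isolated, relaxed molecules of both sides. One starting conformer stands behind the barrier. The potential stands in for ωB97M-V in def2-TZVPD. A correction fitted to DFT on like steps raised the energy of the separated reactants by four tenths of a kcal/mol.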